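What changes in this step, and what margin do I keep on a further step of its kind?

Start with the groups at the reacting atoms, as drawn: `[CH:4]#[N+:5][O-:2].C[C:6]1=[CH:3]C1>>C[C@@:6]12C[C@@H:3]1[O:2][N:5]=[CH:4]2`. As drawn, from left to right, this step is a 1,3-dipolar cycloaddition of a nitrile oxide to an alkene. The nitrile oxide `[CH:4]#[N+:5][O-:2]` is a chain of three heavy atoms: C4 carries one hydrogen and a triple bond to N5, N5 carries the positive formal charge, and O2 at the other end carries the negative one. The alkene `C[C:6]1=[CH:3]C1` is a three-membered carbon ring: C6 carries a methyl group, C3 carries one hydrogen, a double bond joins the two, and a methylene closes the ring. The product `C[C@:6]12[CH:4]=[N:5][O:2][C@H:3]1C2` has no formal charges. C4-C6 forms and O2-C3 forms, and these two new bonds close a five-membered ring of C4, N5, O2, C3 and C6. C6-C3 drops to a single bond, and the three-membered ring shares it with the new ring. C4-N5 drops to a double bond.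

One set of geometries, optimised at B3LYP-D3(BJ)/def2-SVP, serves both levels; the energies are electronic, in the gas phase; a reaction energy is the difference between the separate, relaxed molecules of the two sides. From B3LYP-D3(BJ)/def2-SVP to ωB97M-V/def2-TZVP this step's reaction energy goes from -65.5 kcal/mol to -71.8 kcal/mol: a shift of -6.3 kcal/mol. Over 1,539 counted steps of this class, the shift has its median at -7.2 kcal/mol; -9.6 kcal/mol to -5.8 kcal/mol holds eight of ten; among those counted, this step lies inside that span. For a further step in this class, the class's rule gives its reaction energy at ωB97M-V/def2-TZVP as the one at B3LYP-D3(BJ)/def2-SVP less 7.2 kcal/mol, give or take 2.4 kcal/mol (how far the span above reaches from its median); that margin is on the change of level alone. For this step the rule yields -65.5 kcal/mol less 7.2 kcal/mol, that is -72.7 kcal/mol; the value computed at ωB97M-V/def2-TZVP is -71.8 kcal/mol; 0.9 kcal/mol apart, inside the margin.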